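Student: When someone quotes the barrier for this rearrangement, which number do they mean?

Tutor: Start with the structures, and the numbers will come in their turn. The reactant is `CO[C:4]([O:7][C@@H:5](C=O)[CH:2]=[CH2:8])=[CH2:9]`. C4 carries a methoxy group, is doubly bonded to the methylene C9, and is singly bonded to O7. O7 leads on to C5, which bears an aldehyde group and the vinyl unit made of C2 and C8. The product is `CO[C:4](=[O:7])[CH2:9][CH2:8]/[CH:2]=[CH:5]/C=O`. Comparing the two drawings, C9-C8 forms and O7-C5 breaks. C4-O7 rises to a double bond, and so does C5-C2. C9-C4 drops to a single bond, and so does C2-C8. At the transition state the reacting atoms make a ring of six atoms, in the boat shape, with the aldehyde group s-cis to the forming C5-C2 double bond.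

Before any number was seen, a forecaster worked from the drawings alone. The forecaster reasoned that the methoxy group on C4 would push density toward the new carbonyl and so ease the step relative to a plain allyl vinyl ether. It reasoned that the aldehyde on C5 should weaken the bond to oxygen somewhat. The forecaster expected a boat to cost extra over a chair through eclipsing, and it thought the s-cis aldehyde would add a bit on top. For the reaction energy, the forecaster argued that trading a carbon-carbon double bond for an ester carbonyl should pay well, and that the new alkene would profit from conjugation with the aldehyde.

Now a convention is needed: what follows is electronic energy at ωB97M-V/def2-TZVP on geometries from B3LYP-D3(BJ)/def2-SVP in the gas phase wherever nothing else is named, with each barrier counted from the reactant at its lowest located minimum. For this saddle point the calculation finds a barrier in electronic energy above the reactant at its lowest located minimum at ωB97M-V/def2-TZVP//B3LYP-D3(BJ)/def2-SVP in the gas phase that comes to 26.5 kcal/mol. On the height of the climb, the blind forecast of 29.0 kcal/mol for the barrier in electronic energy above the reactant at its lowest located minimum at ωB97M-V/def2-TZVP//B3LYP-D3(BJ)/def2-SVP in the gas phase was 2.5 kcal/mol too high. The other side of the step shows a -41.0 kcal/mol reaction energy in electronic energy between the separate, relaxed molecules of the two sides at ωB97M-V/def2-TZVP//B3LYP-D3(BJ)/def2-SVP in the gas phase. The blind forecast of -30.0 kcal/mol for the reaction energy in electronic energy between the separate, relaxed molecules of the two sides at ωB97M-V/def2-TZVP//B3LYP-D3(BJ)/def2-SVP in the gas phase was 11.0 kcal/mol too high.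

Here your question gets its answer, for the same geometries can be evaluated by several methods: with the saddle point and the minima on both sides kept as optimised at B3LYP-D3(BJ)/def2-SVP, the barrier in electronic energy above the reactant at its lowest located minimum in the gas phase comes to 18.9 kcal/mol at B3LYP-D3(BJ)/def2-SVP, 26.3 kcal/mol at M06-2X/6-31G(d), 27.6 kcal/mol at M06-2X/def2-TZVP, 24.7 kcal/mol at ωB97X-D/6-311+G(d,p) and 26.5 kcal/mol at ωB97M-V/def2-TZVP. Against the geometry's own method, going from B3LYP-D3(BJ)/def2-SVP to M06-2X/6-31G(d)//B3LYP-D3(BJ)/def2-SVP, in electronic energy in the gas phase, raises the barrier, counted from the reactant at its lowest located minimum, by 7.5 kcal/mol. With the bigger basis, going from B3LYP-D3(BJ)/def2-SVP to M06-2X/def2-TZVP//B3LYP-D3(BJ)/def2-SVP, in electronic energy in the gas phase, raises the barrier, counted from the reactant at its lowest located minimum, by 8.8 kcal/mol. For the third method, going from B3LYP-D3(BJ)/def2-SVP to ωB97X-D/6-311+G(d,p)//B3LYP-D3(BJ)/def2-SVP, in electronic energy in the gas phase, raises the barrier, counted from the reactant at its lowest located minimum, by 5.8 kcal/mol.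

The surroundings come at the end. For the polar medium, going from the gas phase to a conductor-like polarizable continuum model of acetonitrile at B3LYP-D3(BJ)/def2-SVP, in electronic energy, moves the barrier, counted from the reactant at its lowest located minimum, by 0.5 kcal/mol, which counts as about the same, and going from the gas phase to the SMD (solvation model based on density) continuum model of acetonitrile at B3LYP-D3(BJ)/def2-SVP, in electronic energy, moves the barrier, counted from the reactant at its lowest located minimum, by 0.4 kcal/mol, which counts as about the same. For the other medium, going from the gas phase to a conductor-like polarizable continuum model of toluene at B3LYP-D3(BJ)/def2-SVP, in electronic energy, moves the barrier, counted from the reactant at its lowest located minimum, by 0.2 kcal/mol, which counts as about the same, and going from the gas phase to the SMD (solvation model based on density) continuum model of toluene at B3LYP-D3(BJ)/def2-SVP, in electronic energy, moves the barrier, counted from the reactant at its lowest located minimum, by 0.2 kcal/mol, which counts as about the same.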